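In `Cc1ccc(-[c:5]2nc[cH:7][n:1][n:6]2)cc1.CO[C:8]#[CH:4]>>CO[c:8]1[cH:7]cn[c:5](-c2ccc(C)cc2)[cH:4]1.[N:1]#[N:6]` the bonds to make are C5-C4 and C7-C8, and the bonds to break are C5-N6 and N1-C7. As drawn, from left to right, this step is a Diels-Alder reaction of a triazine or pyridazine with an alkyne in which dinitrogen leaves in the same kinetic step. From the saddle point the path followed at this level leads down to the aromatic ring and dinitrogen and passes the bicyclic adduct's geometry without stopping at a minimum.

Partner A is `Cc1ccc(-[c:5]2nc[cH:7][n:1][n:6]2)cc1`, which bears N1, C5, N6 and C7, and partner B is `[CH:4]#[C:8]OC`, which bears C4 and C8. The ring of partner A has six members, three of them nitrogen. C5 carries the tolyl group and is bonded to N6 and to the unlabelled ring nitrogen. C7 carries a hydrogen and is bonded to N1, and N1 is bonded to N6. C5 and C7 stand opposite each other across the ring, so a two-carbon unit can bridge them. In partner B, C8 carries the methoxy group and C4 carries a hydrogen. The new bonds tie C5, with its tolyl group, to the hydrogen-bearing C4, and C7 to the methoxy-bearing C8. With C5-N6 and N1-C7 broken, N1 and N6 leave as dinitrogen, and the unlabelled nitrogen stays in the ring of the product.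

What does the structure look like at the top of the path? How long are the two new bonds there, and have the two ring bonds begun to stretch? The saddle point shows lengths of 2.27 Å for C5-C4 and 2.08 Å for C7-C8 and 1.39 Å for C5-N6 and 1.38 Å for N1-C7 at the transition state. The ring bonds start from C5-N6 measuring 1.35 Å at the reactant end of the path and N1-C7 measuring 1.33 Å. The new bonds end as C5-C4 measuring 1.41 Å at the product end of the path and C7-C8 measuring 1.40 Å.

Next comes the bonding. Charges are IAO charges and bond orders are Wiberg bond orders in the IAO basis, at B3LYP-D3(BJ)/def2-SVP. How far has each bond come by the saddle point? C5-C4 has made 22% of its change in bond order at the transition state, and C7-C8 has made 28% of its change in bond order. Of the breaking bonds, C5-N6 has made 14% of its change in bond order, and N1-C7 has made 16% of its change in bond order. N1-C7 and C5-N6 are about equally far along at the transition state. On average the four forming and breaking bonds stand at 20% of their change in bond order at the transition state, and the saddle point is early.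

Do all four bonds change in one sweep, or does one pair move while the other waits? The path runs in two stages through a single transition state, with no minimum between them. On the order of events, along the path C5-N6 lags behind C5-C4, and along the path C7-C8 changes before N1-C7. Along the path N1-C7 and C5-N6 change together.

How high is the climb to this saddle point? Here the level is ωB97M-V/def2-TZVP//B3LYP-D3(BJ)/def2-SVP in the gas phase, energies are told in free energy (harmonic, 1 atm) and a barrier is measured from the separated molecules, save where something else is named. The calculation gives a barrier of 36.1 kcal/mol at ωB97M-V/def2-TZVP//B3LYP-D3(BJ)/def2-SVP in the gas phase, in free energy (harmonic, 1 atm), above the separated molecules.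

What does it cost, in electronic energy, to bend each partner into shape, and what do the partners win back from each other? The 20.3 kcal/mol of electronic energy to distort partner A, the 13.9 kcal/mol of electronic energy to distort partner B and the electronic interaction energy of -14.6 kcal/mol between them add up to the barrier of 19.6 kcal/mol in electronic energy above the separated molecules at B3LYP-D3(BJ)/def2-SVP in the gas phase.

Where does the step end? The computed path arrives at a -106.6 kcal/mol reaction energy at ωB97M-V/def2-TZVP//B3LYP-D3(BJ)/def2-SVP in the gas phase, in free energy (harmonic, 1 atm), between the separate, relaxed molecules of the two sides.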